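The bonds to be made and broken can be read off the drawing: `CC[C:4]#[N+:2][S-:3].C[N:9]=[CH2:5]>>CC[C:4]1=[N:2][S:3][N:9](C)[CH2:5]1`. Two bonds form, C4-C5 and S3-N9. On the left, C4 is triply bonded to N2, N2 carries the positive formal charge and S3 carries the negative one; C4 also holds the ethyl group. In the other partner, C5 is a methylene end doubly bonded to N9, and N9 holds the methyl group. C5-N9 drops to a single bond. C4-N2 is drawn double on the right. No bond is drawn as breaking outright. The atoms C4, N2, S3, N9 and C5 make up the five-membered ring of the product, and its drawing has no formal charges.

As drawn, from left to right, this step is a 1,3-dipolar cycloaddition of a nitrile sulfide to an imine. This way round is one of two ways in which these two partners could add; calculation alone does not settle which way such partners take in an experiment.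

The saddle point of this step and the minima on both sides were optimised at B3LYP-D3(BJ)/def2-SVP; every other level here is a single point on those geometries. Three questions stay open. How high is the barrier at each level? How much energy lies between the two sides at each level? And how far does each single point stand from the geometry's own level?

To put energies on this step, unless the sentence names something else, read every energy as electronic energy at B3LYP-D3(BJ)/def2-SVP in the gas phase and every barrier as measured from the separated molecules. The geometry's own level assigns the step a 10.5 kcal/mol barrier at B3LYP-D3(BJ)/def2-SVP in the gas phase, in electronic energy, above the separated molecules.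

The first single point assigns this saddle point an 18.3 kcal/mol barrier at B3LYP/6-31G(d)//B3LYP-D3(BJ)/def2-SVP in the gas phase, in electronic energy, above the separated molecules. The second yields a 15.0 kcal/mol barrier at ωB97X-D/def2-SVP//B3LYP-D3(BJ)/def2-SVP in the gas phase, in electronic energy, above the separated molecules. The third comes out with a 17.1 kcal/mol barrier at ωB97X-D/6-311+G(d,p)//B3LYP-D3(BJ)/def2-SVP in the gas phase, in electronic energy, above the separated molecules.

Now the two sides of the drawing, the separate partners and the ring. The geometry's own level gives a reaction energy of -30.2 kcal/mol at B3LYP-D3(BJ)/def2-SVP in the gas phase, in electronic energy, between the separate, relaxed molecules of the two sides. The first single point gives a reaction energy of -21.9 kcal/mol at B3LYP/6-31G(d)//B3LYP-D3(BJ)/def2-SVP in the gas phase, in electronic energy, between the separate, relaxed molecules of the two sides. The second gives a reaction energy of -35.9 kcal/mol at ωB97X-D/def2-SVP//B3LYP-D3(BJ)/def2-SVP in the gas phase, in electronic energy, between the separate, relaxed molecules of the two sides. The third gives a reaction energy of -32.8 kcal/mol at ωB97X-D/6-311+G(d,p)//B3LYP-D3(BJ)/def2-SVP in the gas phase, in electronic energy, between the separate, relaxed molecules of the two sides.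

That leaves the shifts, taken in the same order. To begin, set against B3LYP-D3(BJ)/def2-SVP, B3LYP/6-31G(d)//B3LYP-D3(BJ)/def2-SVP raises the barrier, counted from the separated molecules, by 7.8 kcal/mol; both barriers are in electronic energy in the gas phase. Next, set against B3LYP-D3(BJ)/def2-SVP, ωB97X-D/def2-SVP//B3LYP-D3(BJ)/def2-SVP raises the barrier, counted from the separated molecules, by 4.5 kcal/mol; both barriers are in electronic energy in the gas phase. Finally, set against B3LYP-D3(BJ)/def2-SVP, ωB97X-D/6-311+G(d,p)//B3LYP-D3(BJ)/def2-SVP raises the barrier, counted from the separated molecules, by 6.6 kcal/mol; both barriers are in electronic energy in the gas phase.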